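`C[Si](C)(C)[N:2]=[N+:5]=[N-:8].CO[C:4](C)=[CH2:1]`

Read as drawn, a trimethylsilyl group sits on N2, the nitrogen at one end of the three-nitrogen chain in `C[Si](C)(C)[N:2]=[N+:5]=[N-:8]`, and a methoxy group and a methyl group share C4 of the carbon-carbon double bond in `CO[C:4](C)=[CH2:1]`. The other alkene carbon, C1, is a methylene end that carries two hydrogens. N5, in the middle of the chain, and N8, at its far end, bear no substituent; N5 carries the formal positive charge and N8 the formal negative charge. The molecule on the left is thus trimethylsilyl azide, with silicon bonded directly to N2 and three methyl groups on the silicon. The one on the right is a methyl enol ether, with the methoxy oxygen bonded directly to C4.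

The whole change is `C[Si](C)(C)[N:2]=[N+:5]=[N-:8].CO[C:4](C)=[CH2:1]>>CO[C@:4]1(C)[N:8]=[N:5][N:2]([Si](C)(C)C)[CH2:1]1`. The new bond N2-C1 forms between the silylated nitrogen and the methylene carbon, and in the same step the new bond N8-C4 forms between the unsubstituted end of the chain and the carbon that bears the methoxy and methyl groups. C1-C4 drops to a single bond, and N2-N5 drops to a single bond. The reacting atoms form a ring of five atoms at the transition state.

Nothing leaves either molecule: every atom of both reactants stands in the product, `CO[C@:4]1(C)[N:8]=[N:5][N:2]([Si](C)(C)C)[CH2:1]1`, which is drawn with no formal charges. That product is a five-membered ring of three nitrogens and two carbons. Going round it, C4 is bonded to N8, N8 to N5, N5 to N2, N2 to C1, and C1 back to C4. The trimethylsilyl group stays on N2, now a ring nitrogen. The methoxy and methyl groups both stay on C4, which is drawn as a stereocentre bonded to N8 and C1 as well. C1 is the ring methylene, with its two hydrogens, between N2 and C4.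

This reaction's class has a card, which rests on 46 reactions of our own computing; each is, as drawn, a 1,3-dipolar cycloaddition of an azide to an alkene, and has a path that joins its two ends; all of them are computed here along the path that bonds the substituted carbon of the alkene to the terminal nitrogen of the azide, and pair an azide with a 1,1-disubstituted alkene. A barrier counts from the separated molecules; all energies are electronic, at ωB97M-V/def2-TZVP//B3LYP-D3(BJ)/def2-SVP in the gas phase. From 15.7 kcal/mol to 22.0 kcal/mol run the middle eight tenths of the card's barriers; the median of all is 19.2 kcal/mol. Tried on its own members, each left out in turn, the median of the others misses the calculated barrier by 2.5 kcal/mol on the mean; 33% of these estimates lie within two kcal/mol. Left out in its turn, this reaction is given 19.2 kcal/mol. The calculation gives a barrier of 29.6 kcal/mol. Against the card's middle eight tenths this barrier lies over the span's upper end. The estimate came out 10.4 kcal/mol too low, a miss larger than the card's mean error of 2.5 kcal/mol. At the saddle point, N2-C1: between 2.02 Å and 2.18 Å in eight of ten of the card's reactions, 2.14 Å by the card's estimate, 2.09 Å in the calculation; N8-C4: between 2.14 Å and 2.28 Å in eight of ten of the card's reactions, 2.19 Å by the card's estimate, 2.13 Å in the calculation. By how far its bonds have changed, this is an early transition state.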